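I start with the drawing. The methyl member is `C[C:4]([CH:8]=[CH2:3])=[CH2:9].N#C[C:2](C#N)=[CH2:1]>>C[C:4]1=[CH:8][CH2:3][C:2](C#N)(C#N)[CH2:1][CH2:9]1`. The cyclopropyl member has the diene `[CH2:3]=[CH:8][C:4](=[CH2:9])C1CC1` and the same partner, `[CH2:1]=[C:2](C#N)C#N`. Two cyano groups sit on C2. C1 is a bare methylene end. On the diene, C3 and C9 are the methylene ends, and C8 carries one hydrogen. C4 carries the group that varies: methyl in one member, cyclopropyl in the other. That is the one change.

Two bonds must form: C3-C2 and C9-C1. A six-membered ring closes. C4-C9, C3-C8 and C1-C2 drop to single bonds, and C8-C4 rises to a double bond. Now I place the change. C4 forms neither new bond. It stands next to C9, which does. C8 stands between C4 and C3.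

The forecaster judged cyclopropyl a stronger donor than methyl. The forecaster reasoned that the bent ring bonds would raise the highest occupied orbital of the diene. The forecaster expected this to narrow the gap to the empty orbital of the partner. It reasoned that cyclopropyl would also stabilise positive character developing at C4. The forecaster concluded that both effects would give the cyclopropyl member the lower barrier. The forecaster guessed a size for that gap as well.

The setting, unless another is named: electronic energy, ωB97M-V/def2-TZVP//B3LYP-D3(BJ)/def2-SVP, the gas phase, with a barrier measured from the separated molecules. On the direction, the blind forecast that the cyclopropyl member would have the lower barrier holds: the barrier in electronic energy above the separated molecules at ωB97M-V/def2-TZVP//B3LYP-D3(BJ)/def2-SVP in the gas phase for the methyl member, 12.7 kcal/mol, is higher than that for the cyclopropyl member, 9.6 kcal/mol. The blind forecast of 1.5 kcal/mol for the gap by which the cyclopropyl member would lie below the other, both barriers taken in electronic energy above the separated molecules at ωB97M-V/def2-TZVP//B3LYP-D3(BJ)/def2-SVP in the gas phase, came out 1.6 kcal/mol too small, which counts as a hit. With cyclopropyl on C4 in place of methyl, the barrier in electronic energy above the separated molecules at ωB97M-V/def2-TZVP//B3LYP-D3(BJ)/def2-SVP in the gas phase of the cyclopropyl member lies 3.1 kcal/mol below that of the methyl member.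

I go to the transition states now, bond by bond. The charges are IAO charges and the bond orders are of Wiberg's kind, in the IAO basis, at B3LYP-D3(BJ)/def2-SVP. C9 is bonded to C4, the carbon with the group, so I set C9-C1 against C3-C2 in each member. At the transition state of the methyl member, C9-C1 is further along than C3-C2. I check the other diene: C9-C1 is further along than C3-C2 at the transition state of the cyclopropyl member.

Now I compare how far each new bond has come, and the charge on each of the four carbons that form them. The two members are about the same in the share of its change in bond order that C3-C2 has made, the share of its change in bond order that C9-C1 has made, the charge on C3, the charge on C9, the charge on C2 and the charge on C1, all at the transition state. Where do these saddle points sit on the path? The transition state is early in both members.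

Then I go to the end of the step, the closed ring. The reaction energy in electronic energy between the separate, relaxed molecules of the two sides at ωB97M-V/def2-TZVP//B3LYP-D3(BJ)/def2-SVP in the gas phase for the methyl member, -48.8 kcal/mol, and that for the cyclopropyl member, -49.4 kcal/mol, are about the same. One check on the barriers remains: the barrier in electronic energy above the separated molecules at B3LYP-D3(BJ)/def2-SVP in the gas phase for the methyl member, 5.7 kcal/mol, is higher than that for the cyclopropyl member, 1.9 kcal/mol.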